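The reaction as drawn is `[H]/N=C(/C)[N:1](O)[CH2:3][CH3:4]>>[H]/N=C(C)\[N+:1](O)=[C-:3]\[H].[CH4:4]`. N1 carries three groups: a hydroxyl group, an ethyl group whose methylene carbon is C3 and whose methyl carbon is C4, and a carbon that bears a methyl group of its own and a double bond to a nitrogen with one hydrogen. This step is classed by the bonds that change in it: a carbon-hydrogen bond forms, a carbon-carbon bond breaks, a carbon-hydrogen bond breaks and a carbon-nitrogen single bond becomes a double bond; the other members are steps that start from one molecule, taken from two public data sets and computed anew, that share this pattern. Membership goes by the changing bonds and by which of them share an atom, not by what else the molecule bears; the largest member has 10 non-hydrogen atoms.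

What stands on the reacting carbons at the start? C3 bears N1, C4 and two hydrogens, one of which is H3. C4 is a methyl carbon, bonded to C3 and to three hydrogens.

Which bonds change, and between which atoms? C3-H3 breaks and C4-H3 forms as a new bond. C3-C4 breaks in the same step. C3-N1 rises to a double bond.

How many molecules does the step start from and end with? One reactant gives two products: methane, which holds C4 and H3, and `[H]/[C-]=[N+](O)/C(C)=N\[H]`.

Which atoms make up the ring at the saddle point? C3, H3 and C4 form a ring of three atoms there, and N1 lies outside it.

What is new in the products? C4 now bears four hydrogens, the former H3 among them. C3 now bears one hydrogen and a double bond to N1, with a formal negative charge on C3 and a formal positive charge on N1.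

One level throughout, B3LYP-D3(BJ)/def2-SVP, geometries and harmonic frequencies included; 298.15 K, an ideal gas at 1 atm; in this class one molecule passes through the saddle point; each barrier is taken from the minimum at the reactant end of the path. The Gibbs free energy of activation is the electronic barrier plus the changes in zero-point energy and thermal enthalpy, plus the entropy term, which is minus the temperature times the change in entropy. In free energy the barrier of this step reads 71.0 kcal/mol, in electronic energy 77.2 kcal/mol: they differ by the correction, -6.2 kcal/mol. By itself the entropy term is -1.4 kcal/mol: on one molecule's way to the saddle point, translation and nearly all rotation stay as they were. -5.5 kcal/mol is the median correction over 89 of the class's steps, and -6.4 kcal/mol to -4.3 kcal/mol holds four in five of them; the step told here lies inside that range. With 5.5 kcal/mol taken off, the electronic barrier met the barrier in free energy within 1.2 kcal/mol in at least four of five counted steps; the same serves for a further step of the class. 77.2 kcal/mol less 5.5 kcal/mol leaves 71.7 kcal/mol; computed: 71.0 kcal/mol; the gap, 0.7 kcal/mol, lies inside the margin.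

How often such an estimate holds was counted on some computed cases of the class; for further cases it may hold less often.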